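Two groups stand beside the reacting atoms in `COC(=O)[C:9]#[N+:6][S-:8].CC(C)(C)[C:5]#[CH:2]>>COC(=O)[c:9]1[n:6][s:8][cH:2][c:5]1C(C)(C)C`. In `COC(=O)[C:9]#[N+:6][S-:8]` a methyl ester group sits on C9, which is joined by a triple bond to N6, and N6 in turn is bonded to S8. N6 carries the formal positive charge and S8 the formal negative charge, and S8 bears no substituent. In the alkyne `[CH:2]#[C:5]C(C)(C)C`, C5 bears the tert-butyl group and C2 bears a hydrogen, with a triple bond between them. The two outer atoms of the chain, C9 and S8, are the ones that take up new bonds, while N6 in the middle takes none. Two orientations can be drawn for this pairing: C9 to C5 with S8 to C2, or C9 to C2 with S8 to C5. The product `COC(=O)[c:9]1[n:6][s:8][cH:2][c:5]1C(C)(C)C` carries the former: C9 is bonded to C5 and S8 to C2, so the carbon with the ester group and the carbon with the tert-butyl group are neighbours. Two bonds form in this step, C9-C5 and S8-C2, and a five-membered ring closes from C9, N6, S8, C2 and C5. C2 keeps its hydrogen and now stands between C5 and S8 in the ring, and N6 stands between C9 and S8, as it did in the chain. No bond breaks as drawn, every atom of both reactants ends up in the product, and the formal charges on N6 and S8 are gone. What remains to ask is how high the barrier to this ring closure is.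

No structure was relaxed in a solvent: each number there rests on single points at the gas-phase geometries and is set against the gas phase; energies are electronic, at B3LYP-D3(BJ)/def2-SVP, the barrier counted from the complex of the two partners; 0.5 kcal/mol or less counts as about the same. The calculation finds a barrier of 18.1 kcal/mol in the gas phase for this ring closure. Acetonitrile raises the barrier by 0.7 kcal/mol in the conductor-like model and raises it by 1.5 kcal/mol in SMD. Toluene raises the barrier by 0.4 kcal/mol in the conductor-like model and raises it by 1.2 kcal/mol in SMD: the first counts as about the same as in the gas phase. Between the two solvents in the conductor-like model the barrier differs by 0.3 kcal/mol, which counts as about the same. By charge is meant the IAO charge. The labelled atoms are C9, N6 and S8 of `COC(=O)[C:9]#[N+:6][S-:8]` and C5 and C2 of `[CH:2]#[C:5]C(C)(C)C`: C9-C5 and S8-C2 form, and C9-N6 and C5-C2, triple as drawn in the reactants, become ring bonds of the product. The labelled atoms bear 0.13 e more charge, whatever its sign, at the transition state than at the reactant end of the path. Take 100 steps computed alike whose labelled atoms bear over 0.10 e more charge, signs aside, at the transition state: acetonitrile in the conductor-like model lowers the barrier in 62 of them, leaves it about the same in 21 and raises it in 17; this step is among the 17 with the higher barrier; in SMD acetonitrile raises this step's barrier.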